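`C[C:2](=[CH2:6])[O:3][CH2:8][C:9]#[C:7]c1ccc(Br)cc1>>C[C:2]([CH2:6][C:7](c1ccc(Br)cc1)=[C:9]=[CH2:8])=[O:3]`

`COC(=O)C[C:7]#[C:9][CH2:8][O:3][C:2](C)=[CH2:6]>>COC(=O)C[C:7]([CH2:6][C:2](C)=[O:3])=[C:9]=[CH2:8]`

The two reactions drawn here belong to one class: read from left to right, each is a propargyl Claisen-type [3,3]-sigmatropic rearrangement to an allene.

The single change between the two structures is the group on C7: the 4-bromophenyl member bears a 4-bromophenyl ring there, and the (methoxycarbonyl)methyl member bears a methylene group carrying a methyl ester. The remaining atoms of the two reactants are identical. O3 links two carbon units: on one side C2, which holds a methyl group and a double bond to the terminal methylene C6; on the other side the methylene C8, attached to C9, which is triply bonded to C7. In both members C6-C7 forms and O3-C8 breaks. In the same step C2-O3 rises to a double bond, C6-C2 drops to a single bond and C8-C9 rises to a double bond, while C9-C7, triple in the reactant, is double in the product. The varied group thus sits directly on an atom that gains a bond. Its bromine stands para to C7, and its ester carbon is attached to the methylene on C7. Each product is an allene with C8 as its terminal methylene, C9 at its centre and C7 at its substituted end, where the varied group and C6 are attached. C6 in turn is bonded to C2, now the carbonyl carbon of a methyl ketone.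

Which barrier is the lower is said only for gaps over 1.0 kcal/mol; the numbers compared are electronic energies at B3LYP-D3(BJ)/def2-SVP; the two barriers have the same kind of zero: the reactant at its lowest located minimum; no structure is optimised anew in the solvent model: the geometries are the gas-phase ones.

In the gas phase one finds a barrier of 28.2 kcal/mol for the 4-bromophenyl member and of 25.3 kcal/mol for the (methoxycarbonyl)methyl member; the gap is 2.9 kcal/mol, and the lower barrier is the (methoxycarbonyl)methyl member's.

The 4-bromophenyl member comes to a barrier of 27.9 kcal/mol in a conductor-like polarizable continuum model of acetonitrile, the (methoxycarbonyl)methyl member to one of 26.3 kcal/mol; the gap is 1.6 kcal/mol, and the lower barrier is the (methoxycarbonyl)methyl member's.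

The barriers move by -0.3 kcal/mol for the 4-bromophenyl member and by +1.0 kcal/mol for the (methoxycarbonyl)methyl member between the gas phase and the conductor-like model of acetonitrile; the gap between the two, counted as the (methoxycarbonyl)methyl member's barrier less the 4-bromophenyl member's, changes from -2.9 kcal/mol to -1.6 kcal/mol, by 1.3 kcal/mol.

Among 100 counted pairs that 73 reactions of the class form, a gap moves by 0.4 kcal/mol in the median where a barrier moves by 0.4 kcal/mol (sizes alone), and by 0.7 kcal/mol or less in eight pairs of ten; where the gap is called in the gas phase, in 77 pairs, the order holds in the conductor-like model of acetonitrile in 75, turns in none and is too close to call in 2; this pair is among those counted.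

As for a further pair of this class, take the gap in the gas phase as the estimate of the gap in the conductor-like model of acetonitrile, usually to within 0.7 kcal/mol; a barrier's own median move, 0.4 kcal/mol, does not exceed a gap's 0.4 kcal/mol; these numbers are on the change of medium alone, not on how true the continuum model is.

This pair's own move of the gap, 1.3 kcal/mol, lies beyond the 0.7 kcal/mol that covers eight cases of ten; and the order stands: the lower barrier is the (methoxycarbonyl)methyl member's in the gas phase and in the conductor-like model of acetonitrile.

How often such an estimate holds was counted on some computed cases of the class; for further cases it may hold less often.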